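`[Rh+2:4]<-1<-2<-3<-4([O:1]C(=[O:2])C(C)(C)C)(<-[c-]5(C)[c]1([c]2(C)[c]3([c]54C)C)C)<-[n:3]1c2ccc(Br)cc2c(cc1-c1[cH:5]cc(cc1)O)-c1ccccc1`

Both sides of the step keep Rh4, the methylated carbon ring lying side-on on it, and the bromoquinoline held through N3, with its phenyl group and its hydroxyphenyl group in place: `[Rh+2:4]<-1<-2<-3<-4([O:1]C(=[O:2])C(C)(C)C)(<-[c-]5(C)[c]1([c]2(C)[c]3([c]54C)C)C)<-[n:3]1c2ccc(Br)cc2c(cc1-c1[cH:5]cc(cc1)O)-c1ccccc1>>[Rh+2:4]<-1<-2<-3<-45(<-[n:3]6c(-c7[c:5]5cc(O)cc7)cc(c5cc(Br)ccc56)-c5ccccc5)(<-[O:1]=C([OH:2])C(C)(C)C)<-[c-]5([c]1(C)[c]2([c]3([c]54C)C)C)C`. The step is a carbon-hydrogen cleavage at rhodium in which a bound carboxylate takes the hydrogen. Arrows mark atoms through which ligands lend electrons to the metal, and arrows from neighbouring carbons stand together for one side-on hold. A neural network potential named OrbMol v2 yielded the coordinates and energies. At the start Rh4 carries pentamethylcyclopentadienyl and pivalate, and the pivalate reaches the metal through O1 while O2 stands free. C5 belongs to the hydroxyphenyl ring, beside the carbon that joins this ring to the quinoline, and H5 sits on C5. In the drawing Rh4-C5 and H5-O2 form while C5-H5 breaks. Rh4, N3 and C5 then belong to one new chelate ring, and the carboxyl unit ends as an acid held on Rh4 through O1, with the former H5 on O2. Does C5 already touch the metal at the start? The drawing leaves it out, but at the start C5 is in contact with Rh4. What charge does the whole complex carry? The system is a singly charged cation, computed without a counterion. Does the barrier include any earlier change at the carboxylate? Opening the carboxylate chelate comes before this step and is not in the barrier. How do the three atoms of the transfer move across the three points? Before the step Rh4-C5 is 2.58 Å, at the transition state 2.22 Å, after the step 2.03 Å. C5-H5 is 1.10 Å before the step and 1.33 Å at the saddle, and at the transition state H5-O2 is 1.34 Å, after the step 0.98 Å. What happens to the angles at the moving hydrogen and at the metal? The angle C5-H5-O2 measures 163° at the saddle point, and the angle O1-Rh4-C5 is 102° in the transition structure. The angle N3-Rh4-C5 goes from 77° in the transition state to 78° after the step. How do the contacts that stay on the metal respond? Rh4-O1 moves from 2.04 Å through 2.09 Å at the saddle point to 2.17 Å, and Rh4-N3 passes from 2.14 Å before the step to 2.12 Å at the transition state and to 2.11 Å after the step. OrbMol v2 was fitted to ωB97M-V/def2-TZVPD; a small network trained at that level on similar steps corrected its electronic energies. Which term stays outside these energies? Zero-point energy is missing from the electronic energies, while a hydrogen moves in this step. Counting starts at the starting minimum, in gas-phase electronic energy. The step crosses a saddle point 5.9 kcal/mol above the start. The barrier belongs to a single initial conformer. The second minimum sits 11.0 kcal/mol below the first, which leaves a return barrier of 16.9 kcal/mol.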